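In `N#C[C:5]1=[C:7](C#N)[C@@H:3]2[CH:6]=[CH:4][C@@:1]1(Cl)[CH2:11][CH2:9]2>>N#C[c:5]1[c:1](Cl)[cH:4][cH:6][cH:3][c:7]1C#N.[CH2:9]=[CH2:11]`, the bonds at stake are C1-C11 and C3-C9: both break, and no bond joins atoms that were apart. C9 and C11 make up the two-carbon bridge of the drawn bicycle. C9-C11 rises to a double bond, and the bridge leaves as the alkene. What remains is the six-membered ring of C1, C4, C6, C3, C7 and C5, with the chlorine on C1 and the cyano groups on C5 and C7.

The step drawn here, read from left to right, is a retro-Diels-Alder loss of an alkene from a bicyclooctadiene to an arene.

Before any figure is trusted, three things have to be known. How high is the barrier to this loss? What becomes of that figure when the energy is taken at other levels on the same structures? And on which side of zero does the reaction energy lie, level by level?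

The saddle point and the minima on both sides were optimised at B3LYP-D3(BJ)/def2-SVP; each other level here is a single point on those geometries. The setting, unless another is named: electronic energy, B3LYP-D3(BJ)/def2-SVP, the gas phase, with a barrier measured from the reactant at its lowest located minimum. For the saddle point found in this way, the calculation gives a 29.9 kcal/mol barrier at B3LYP-D3(BJ)/def2-SVP in the gas phase, in electronic energy, above the reactant at its lowest located minimum.

A sceptic wants to hear the other levels one at a time. The opening single point yields a 31.3 kcal/mol barrier at B3LYP/6-31G(d)//B3LYP-D3(BJ)/def2-SVP in the gas phase, in electronic energy, above the reactant at its lowest located minimum. A second single point, with another basis set, brings a 31.1 kcal/mol barrier at B3LYP/def2-SVP//B3LYP-D3(BJ)/def2-SVP in the gas phase, in electronic energy, above the reactant at its lowest located minimum. The third one returns to the functional of the optimisation, now with a triple-zeta basis set, and it comes to a 27.5 kcal/mol barrier at B3LYP-D3(BJ)/def2-TZVP//B3LYP-D3(BJ)/def2-SVP in the gas phase, in electronic energy, above the reactant at its lowest located minimum.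

What of the two sides of the reaction, the bicycle on one and the arene and alkene on the other? The level of the optimisation assigns a reaction energy of 2.7 kcal/mol at B3LYP-D3(BJ)/def2-SVP in the gas phase, in electronic energy, between the separate, relaxed molecules of the two sides. The opening single point assigns a reaction energy of -4.7 kcal/mol at B3LYP/6-31G(d)//B3LYP-D3(BJ)/def2-SVP in the gas phase, in electronic energy, between the separate, relaxed molecules of the two sides. The second brings a reaction energy of -5.2 kcal/mol at B3LYP/def2-SVP//B3LYP-D3(BJ)/def2-SVP in the gas phase, in electronic energy, between the separate, relaxed molecules of the two sides. The third brings a reaction energy of -3.4 kcal/mol at B3LYP-D3(BJ)/def2-TZVP//B3LYP-D3(BJ)/def2-SVP in the gas phase, in electronic energy, between the separate, relaxed molecules of the two sides.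

One question is left: how far does each single point stand from the barrier of the optimisation's own level, and in which direction? Take the levels in the same order. In electronic energy in the gas phase, the change from B3LYP-D3(BJ)/def2-SVP to B3LYP/6-31G(d)//B3LYP-D3(BJ)/def2-SVP raises the barrier, counted from the reactant at its lowest located minimum, by 1.4 kcal/mol. The next comparison keeps the same geometries and the same zero. In electronic energy in the gas phase, the change from B3LYP-D3(BJ)/def2-SVP to B3LYP/def2-SVP//B3LYP-D3(BJ)/def2-SVP raises the barrier, counted from the reactant at its lowest located minimum, by 1.2 kcal/mol. The triple-zeta single point remains. In electronic energy in the gas phase, the change from B3LYP-D3(BJ)/def2-SVP to B3LYP-D3(BJ)/def2-TZVP//B3LYP-D3(BJ)/def2-SVP lowers the barrier, counted from the reactant at its lowest located minimum, by 2.4 kcal/mol. Outside that comparison, ωB97M-V/def2-TZVP, which benchmarks usually find more accurate, gives this step a barrier of 36.5 kcal/mol and a reaction energy of +6.0 kcal/mol on the same geometries. In electronic energy the step is therefore uphill, not downhill.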